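The fluoro member is drawn as `CC(C)[C:3](C)=[C:1]=O.FC[CH:7]=[O:5]>>CC(C)[C@@:3]1(C)[C:1](=O)[O:5][C@@H:7]1CF`, and the difluoromethyl member as `CC(C)[C:3](C)=[C:1]=O.FC(F)C[CH:7]=[O:5]>>CC(C)[C@:3]1(C)[C:1](=O)[O:5][C@H:7]1CC(F)F`. One class holds both reactions shown: taken from left to right as drawn, either one is a [2+2] cycloaddition of a ketene with a carbonyl compound to a beta-lactone.

The ketene on the left-hand side is the same in the fluoro member and the difluoromethyl member: C3 carries a methyl and an isopropyl group and is double-bonded to C1, which is double-bonded to its oxygen. Its partner on that side is in each case an aldehyde, with the double bond C7-O5. The right-hand side holds one molecule, a beta-lactone. Each product contains a four-membered ring. The atoms of that ring are C3, C1, O5 and C7. Two bonds are new, C3-C7 and C1-O5, and they are the same two in both members. No bond is gone outright: C3-C1 drops to a single bond, and C7-O5 drops to a single bond. The one group that is changed stands on the aldehyde's part of the structure. In the fluoro member, C7 carries a methylene carbon bearing a fluorine atom; in the difluoromethyl member, that methylene carbon bears a difluoromethyl group in place of the fluorine. The changed group stands on neither C7 nor any other atom whose bonds change: its place is on the methylene next to C7, on the left-hand side and the right-hand side alike.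

Lower means further towards the negative; at 1.0 kcal/mol or less apart, two reaction energies are too close to call; gas phase and electronic energy are common to the four reaction energies; the structures of reactants and products were optimised once, at B3LYP-D3(BJ)/def2-SVP, and both levels use them; for both members the reaction energy is taken between the separate, relaxed molecules of the two sides, right-hand side less left-hand side. For the reaction energy at B3LYP-D3(BJ)/def2-SVP the calculation returns -38.0 kcal/mol for the fluoro member and -36.8 kcal/mol for the difluoromethyl member; the difference comes to 1.2 kcal/mol, and the lower value belongs to the fluoro member. At B3LYP-D3(BJ)/def2-TZVP the fluoro member shows a reaction energy of -29.8 kcal/mol, the difluoromethyl member one of -30.1 kcal/mol, 0.3 kcal/mol from each other: no lower member is named. On paper, the difluoromethyl member's reaction forwards and the fluoro member's backwards add up to an exchange, whose energy is the difluoromethyl member's reaction energy less the fluoro member's. As the level changes, the fluoro member's reaction energy shifts by +8.2 kcal/mol, the difluoromethyl member's by +6.7 kcal/mol; the difference between the two changes by 1.5 kcal/mol, from +1.2 kcal/mol to -0.3 kcal/mol. From 357 reactions of this class 461 pairs were formed and counted: 0.4 kcal/mol is the median size of a difference's change, 6.2 kcal/mol that of a reaction energy's shift; in eight pairs out of ten the change is 1.1 kcal/mol or less; of 393 pairs with a lower member at B3LYP-D3(BJ)/def2-SVP, that member is still the lower at B3LYP-D3(BJ)/def2-TZVP in 382, the other one in none, and the call is too close in 11; that count includes this pair. If a further pair from the class is to be judged, no correction is applied: the difference at B3LYP-D3(BJ)/def2-SVP is taken over at B3LYP-D3(BJ)/def2-TZVP, and eight times out of ten that misses by 1.1 kcal/mol or less; of the 393 ranked pairs the ranking survives in 382; single reaction energies are shifted at least twice as much, 6.2 kcal/mol against 0.4 kcal/mol in the median; whether either level is right in itself, these counts do not say. Carried over unchanged, this pair's difference would be off by 1.5 kcal/mol, outside the 1.1 kcal/mol allowed; at B3LYP-D3(BJ)/def2-SVP the lower reaction energy belongs to the fluoro member; at B3LYP-D3(BJ)/def2-TZVP the call is too close.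

How often such an estimate holds was counted on some computed cases of the class; for further cases it may hold less often.

B3LYP-D3(BJ)/def2-TZVP puts the reaction energies too high: on the same geometries ωB97M-V/def2-TZVP gives -37.7 kcal/mol for the fluoro member and -37.8 kcal/mol for the difluoromethyl member.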